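Look at the groups on the reacting carbons. In `O=[C:5]=[CH:3]C(F)(F)F`, C3 carries one hydrogen and a trifluoromethyl group, and its neighbour C5 is bonded to C3 and to the oxygen and to nothing else. The second molecule, `O=[C:1]=[CH:9]C(F)(F)F`, is the same compound, `O=C=CC(F)(F)F`, with other labels: C9 carries the hydrogen and the trifluoromethyl group, and C1 is the carbon bonded to the oxygen. Each molecule is thus a ketene, with its carbon-carbon double bond and its carbon-oxygen double bond sharing one carbon. The two carbonyl carbons bear no carbon substituent at all. The two other reacting carbons each bear one hydrogen and one trifluoromethyl group, whose three fluorine atoms sit on the carbon next to the reacting atom.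

The whole change is `O=[C:5]=[CH:3]C(F)(F)F.O=[C:1]=[CH:9]C(F)(F)F>>O=[C:5]1[C@@H:3](C(F)(F)F)[C:1](=O)[C@@H:9]1C(F)(F)F`. In this step C3-C1 forms and C5-C9 forms, while C3-C5 drops to a single bond and C9-C1 drops to a single bond. Each new bond runs from the carbonyl carbon of one molecule to the carbon bearing the trifluoromethyl group in the other.

The product, `O=C1[C@H](C(F)(F)F)C(=O)[C@H]1C(F)(F)F`, holds a ring of four carbon atoms. Its labelled form is `O=[C:5]1[C@@H:3](C(F)(F)F)[C:1](=O)[C@@H:9]1C(F)(F)F`, and around the ring the atoms run C5, C3, C1, C9 and back to C5. The carbon-oxygen double bonds stay in place at C5 and C1, now as two ketone groups in the ring. The trifluoromethyl groups stay on C3 and C9, each beside its hydrogen, so each of these two carbons stands between two carbonyl carbons. The product is drawn with a defined configuration at C3 and at C9.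

This reaction's class has a card, which rests on 40 reactions of our own computing; each is, as drawn, a [2+2] cycloaddition of two ketenes to a cyclobutane-1,3-dione, and has a path that joins its two ends; all of them pair two ketenes with at most one group each. At ωB97M-V/def2-TZVP//B3LYP-D3(BJ)/def2-SVP in the gas phase, all energies are electronic; a barrier counts from the separated molecules. From 8.6 kcal/mol to 20.6 kcal/mol run the middle eight tenths of the card's barriers; the median of all is 16.1 kcal/mol. Tried on its own members, each left out in turn, the median of the others misses the calculated barrier by 4.3 kcal/mol on the mean; 25% of these estimates lie within two kcal/mol. Made without this reaction, the estimate is 15.8 kcal/mol. The barrier from the calculation itself is 25.1 kcal/mol. This barrier lies over the upper end of the span in which eight of ten of the card's barriers lie. The estimate came out 9.3 kcal/mol too low, a miss larger than the card's mean error of 4.3 kcal/mol. At the saddle point, C3-C1: between 1.70 Å and 1.91 Å in eight of ten of the card's reactions, 1.76 Å by the card's estimate, 1.73 Å in the calculation; C5-C9: between 2.57 Å and 2.84 Å in eight of ten of the card's reactions, 2.71 Å by the card's estimate, 2.54 Å in the calculation. Judged by how far the bond changes have come, the transition state is central.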